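The question: which bonds change in the step `F[C:2][F:7].COC(=O)O[C:6]#[C:9]C(F)(F)F>>COC(=O)O[C:6]1=[C:9](C(F)(F)F)[C@:2]1(F)[F:7]`, and how high is its barrier? Two fluorine atoms sit on C2, one of them F7, and this carbon of the carbene bears no other substituent. In the alkyne, C6 carries the single-bonded oxygen of a methyl carbonate group, whose carbonyl carbon also bears a methoxy group. Its partner C9 carries a trifluoromethyl group. Neither alkyne carbon bears a hydrogen atom, and C6 and C9 are joined by the triple bond.

The step drawn here, read from left to right, is an addition of a singlet carbene to an alkyne (a cyclopropene forms).

The carbene carbon C2 attacks the triple bond at both of its ends: C2-C6 forms and C2-C9 forms. The triple bond between C6 and C9 becomes a double bond. The product has a new three-membered ring of C2, C6 and C9, in which C2 is a saturated ring carbon with its two fluorine atoms, while the double-bonded C6 and C9 keep the carbonate oxygen and the trifluoromethyl group respectively.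

Gas phase, electronic energies, barriers from the separated molecules; the geometries come from B3LYP-D3(BJ)/def2-SVP. This step's barrier is 2.7 kcal/mol at B3LYP-D3(BJ)/def2-SVP and 9.6 kcal/mol at ωB97M-V/def2-TZVP: it moves by +6.9 kcal/mol. In its class, 82 steps computed alike, the same change comes to +6.8 kcal/mol in the median and to between +5.7 kcal/mol and +7.5 kcal/mol in eight of ten: this step lies inside that span. Take the barrier at B3LYP-D3(BJ)/def2-SVP of a next step computed alike and add the median of its class; the barrier at ωB97M-V/def2-TZVP should lie within 1.1 kcal/mol of that: in the class itself that held for eight of ten or more of the steps. Two distances for this step: 6.9 kcal/mol between its barriers at B3LYP-D3(BJ)/def2-SVP and at ωB97M-V/def2-TZVP as they stand, 0.1 kcal/mol once the median is added (9.5 kcal/mol): the latter is within the allowance. None of the 82 steps counted is this step.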